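Two molecules meet here, and the groups on their reacting atoms can be read from the drawings. The azomethine ylide `C/[N+:3]([CH2-:2])=[CH:4]\C` has three reacting atoms in a row. C2 is a bare methylene end with a formal negative charge. N3, in the middle, bears a methyl group and the formal positive charge. C4 is joined to N3 by a double bond and carries one methyl group and one hydrogen. The ends of the ylide differ by that one methyl group.

The alkyne `c1coc(C[C:9]#[CH:7])n1` offers two reacting atoms. C7 is the terminal carbon and carries a hydrogen. C9 carries a methylene link to an oxazole ring, and this oxazolylmethyl arm is the one substituent on the triple bond.

Each end of the ylide can bond to either end of the alkyne, and this gives the fork. On the substituted carbon at substituted carbon path, C4 bonds to C9 and C2 bonds to C7: `C/[N+:3]([CH2-:2])=[CH:4]\C.c1coc(C[C:9]#[CH:7])n1>>C[N:3]1[CH2:2][CH:7]=[C:9](Cc2ncco2)[C@@H:4]1C`. On the substituted carbon at unsubstituted carbon path, C4 bonds to C7 and C2 bonds to C9: `C/[N+:3]([CH2-:2])=[CH:4]\C.c1coc(C[C:9]#[CH:7])n1>>C[N:3]1[CH2:2][C:9](Cc2ncco2)=[CH:7][C@@H:4]1C`. Both paths form two new bonds and close a ring of five atoms through N3, and in both C4-N3 drops to a single bond and C7-C9 drops from a triple to a double bond. The products differ in where the arm stands. In `C[C@H:4]1[C:9](Cc2ncco2)=[CH:7][CH2:2][N:3]1C` it stands on the ring carbon beside C4, which bears the methyl group, and in `C[C@H:4]1[CH:7]=[C:9](Cc2ncco2)[CH2:2][N:3]1C` it stands on the ring carbon beside C2.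

The forecaster reasoned that the highest occupied orbital of the ylide would meet the lowest unoccupied orbital of the alkyne. It thought that the methyl on C4 would push ylide density toward C2, and that the arm on C9 would leave the larger lobe on C7. Such an orbital bias would favour C2 bonding to C7, but it should be small. The forecaster argued that pairing C4 with C9 would bring the methyl group and the arm into the same forming bond, and that the other pairing would keep the two groups apart. It judged that this separation would outweigh the weak orbital bias. The forecaster expected that the substituted carbon at unsubstituted carbon path would have the lower barrier.

The level is ωB97M-V/def2-TZVP//B3LYP-D3(BJ)/def2-SVP in the gas phase, the energies are given in electronic energy and a barrier is counted from the separated molecules, unless something else is named. The blind forecast that the substituted carbon at unsubstituted carbon path would have the lower barrier does not hold: the barrier in electronic energy above the separated molecules at ωB97M-V/def2-TZVP//B3LYP-D3(BJ)/def2-SVP in the gas phase on the substituted carbon at substituted carbon path, -3.9 kcal/mol, and that on the substituted carbon at unsubstituted carbon path, -4.3 kcal/mol, are about the same.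

Each path can now be followed to its saddle point, where the reacting atoms form a ring of five atoms. C4-C9 at the transition state of the substituted carbon at substituted carbon path, 2.61 Å, is longer than C2-C7, 2.54 Å. On the other path the optimised structure has lengths of 2.55 Å for C4-C7 and 2.58 Å for C2-C9 at the transition state of the substituted carbon at unsubstituted carbon path.

How far have these bonds come? The bond orders are of Wiberg's kind, in the IAO basis, at B3LYP-D3(BJ)/def2-SVP. C4-C9 has made 14% of its change in bond order at the transition state of the substituted carbon at substituted carbon path, and C2-C7 has made 16% of its change in bond order. Turning to the other path, C4-C7 has made 14% of its change in bond order at the transition state of the substituted carbon at unsubstituted carbon path, and C2-C9 has made 14% of its change in bond order.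

With both saddle points in hand, the two barriers can be set side by side, and the barrier in electronic energy above the separated molecules at ωB97M-V/def2-TZVP//B3LYP-D3(BJ)/def2-SVP in the gas phase of the substituted carbon at unsubstituted carbon path and that of the substituted carbon at substituted carbon path lie 0.4 kcal/mol apart, which counts as about the same. The substituted carbon at unsubstituted carbon path and the substituted carbon at substituted carbon path lie too close to name a winner.

What remains is the make-up of each saddle point. At the transition state of the substituted carbon at substituted carbon path, C2-C7 and C4-C9 are about equally far along, and at the transition state of the substituted carbon at unsubstituted carbon path, C4-C7 and C2-C9 are about equally far along. As for where the saddle points stand on the way to the products, the transition state is early in both paths.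

The two products are isomers, each with the same ring size and the same two substituents on carbon. The reaction energy in electronic energy between the separate, relaxed molecules of the two sides at ωB97M-V/def2-TZVP//B3LYP-D3(BJ)/def2-SVP in the gas phase on the substituted carbon at substituted carbon path, -93.6 kcal/mol, and that on the substituted carbon at unsubstituted carbon path, -93.8 kcal/mol, are about the same. A last comparison returns to the barriers, and the barrier in electronic energy above the separated molecules at B3LYP-D3(BJ)/def2-SVP in the gas phase on the substituted carbon at substituted carbon path, -7.0 kcal/mol, and that on the substituted carbon at unsubstituted carbon path, -6.9 kcal/mol, are about the same.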